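What has to be made and broken in `Br[C:3]([CH:1]=[C:10]=[O:6])=[O:7].C[C:9](C(F)(F)F)=[O:5]>>C[C@:9]1(C(F)(F)F)[O:7][C:3](Br)=[CH:1][C:10](=[O:6])[O:5]1`, and how far does its barrier move between two kinds of calculation?

O7-C9 forms and C10-O5 forms: these are the two new bonds that have to be made. As drawn, from left to right, this step is a [4+2] cycloaddition of an alpha-oxoketene with a carbonyl compound to a 1,3-dioxin-4-one. None of the bonds between the reacting atoms breaks outright. O7-C3 drops to a single bond, C1-C10 drops to a single bond, C9-O5 drops to a single bond, and C3-C1 rises to a double bond.

Now look at each molecule as drawn. The ketene partner, `[O:6]=[C:10]=[CH:1][C:3](=[O:7])Br`, is an open chain that runs O6, C10, C1, C3, O7. C10 is doubly bonded to O6 and to C1, C1 carries one hydrogen, and C3 is doubly bonded to O7 and carries a bromine atom, which makes that end an acid bromide. The other partner, `C[C:9](=[O:5])C(F)(F)F`, is a ketone: C9 is doubly bonded to O5 and bears a methyl group and a trifluoromethyl group. The ketene partner brings four atoms to the new ring, O7, C3, C1 and C10, and the ketone brings two, C9 and O5. No bond to the bromine, the methyl group or the trifluoromethyl group is among those that change.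

What is new in `C[C@@:9]1(C(F)(F)F)[O:5][C:10](=[O:6])[CH:1]=[C:3](Br)[O:7]1` is a six-membered ring in which O7 links C3 to C9 and O5 links C9 to C10. C9 now bears two ring oxygens beside its methyl and trifluoromethyl groups, and it is drawn as a stereocentre. C3 bears the bromine and the ring's carbon-carbon double bond, and C10 bears O6 as a carbonyl oxygen outside the ring.

The geometries come from B3LYP-D3(BJ)/def2-SVP; the barriers, electronic energies in the gas phase, count from the separated molecules. At B3LYP-D3(BJ)/def2-SVP this step's barrier is 2.1 kcal/mol, at ωB97M-V/def2-TZVP 7.6 kcal/mol: a move by +5.5 kcal/mol. The 43 steps of its class computed alike show +4.6 kcal/mol in the median for that change, eight of ten between +3.7 kcal/mol and +5.6 kcal/mol: this step lies inside that span. In eight of ten or more of these steps the class's median, added to the barrier at B3LYP-D3(BJ)/def2-SVP, gave the barrier at ωB97M-V/def2-TZVP to within 1.0 kcal/mol: on a next step of the class computed alike allow for that much. For this step the sum is 6.7 kcal/mol and the barrier at ωB97M-V/def2-TZVP 7.6 kcal/mol: 0.9 kcal/mol apart, within the allowance.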